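Facing `CCO[C:7]1=[CH:5][CH2:2][S:4][CH:1]=[CH:9]1>>CCO/[C:7]([CH:5]=[CH2:2])=[CH:9]/[CH:1]=[S:4]`, the forecaster thought at once of the thiocarbonyl end of the open chain.

The step drawn here, read from left to right, is a six-electron ring opening of a 2H-thiopyran, in which the bond from sulfur to the saturated ring carbon breaks, to an open-chain thiocarbonyl compound with a cis middle double bond.

Let us read the drawing slowly before we go any further, with the marker in hand. We go round the ring: S4, C1, C9, C7, C5, C2, and back to S4. That makes six ring atoms. The ring has two double bonds, one between C5 and C7 and one between C1 and C9. C2 is the saturated carbon, with two hydrogens, and it stands between C5 and the sulfur. The ethoxy group sits on C7, and it stays there all the way into the chain.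

Now we push the electrons around the board. S4-C2 breaks. On one side, C2-C5 rises to a double bond and C5-C7 drops to a single bond, which leaves C2 as a methylene end. On the other side, C7-C9 rises to a double bond, C9-C1 drops to a single bond and S4-C1 rises to a double bond. That last bond is the thiocarbonyl, and it is where the forecaster's reasoning began.

The forecaster judged the thiocarbonyl to be a weak pi bond. It reasoned that an open conjugated triene would gain less than the ring would lose in cyclic bonding. The forecaster concluded that the ring should be the more stable side and that the opening should cost free energy. The forecaster expected the entropy gain of the open chain to make up for this only in part. The ethoxy group was thought to push electron density along the chain toward the thiocarbonyl. That push-pull arrangement should lower the product and the transition state somewhat. The forecaster argued that a long, weak bond to a large, polarizable sulfur would stretch easily. It reasoned that the poor thiocarbonyl would offset this advantage. The forecaster expected a late, product-like transition state because the opening should cost free energy. It expected the bond from sulfur to C2 to stretch past a normal single bond at that point. The forecaster guessed one figure for that distance and one figure for the barrier.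

Now we turn to the calculation, and we need to agree on our terms. What follows is free energy (low modes after Grimme, 1 M) at ωB97M-V/def2-TZVP on geometries from B3LYP-D3(BJ)/def2-SVP in the gas phase, with each barrier counted from the minimum at the reactant end of the path, wherever nothing else is named. The path has a single stage, and the saddle point on it carries a single imaginary frequency of 189i cm-1. How high is the climb? The calculation gives a 26.5 kcal/mol barrier at ωB97M-V/def2-TZVP//B3LYP-D3(BJ)/def2-SVP in the gas phase, in free energy (low modes after Grimme, 1 M), above the minimum at the reactant end of the path. The blind forecast of 27.0 kcal/mol for the barrier in free energy (low modes after Grimme, 1 M) above the minimum at the reactant end of the path at ωB97M-V/def2-TZVP//B3LYP-D3(BJ)/def2-SVP in the gas phase turned out 0.5 kcal/mol too high, which counts as a hit. At the far end of the path stands a reaction energy of 21.9 kcal/mol at ωB97M-V/def2-TZVP//B3LYP-D3(BJ)/def2-SVP in the gas phase, in free energy (low modes after Grimme, 1 M), between the minima at the two ends of the path.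

Next comes the geometry of the bond that breaks. The optimised ring has S4-C2 at 1.84 Å at the reactant end of the path, and the saddle point has S4-C2 at 2.61 Å at the transition state. The forecast of 2.35 Å for S4-C2 turned out 0.26 Å too short.

What happens to the electrons along the way? One more convention goes on the board: charges are IAO charges and bond orders are Wiberg bond orders in the IAO basis, at B3LYP-D3(BJ)/def2-SVP. The two ends of the breaking bond carry 0.17 e on S4 at the reactant end of the path and -0.30 e on C2. At the saddle point we find -0.08 e on S4 at the transition state and -0.20 e on C2.

How far have the bonds come at that point? S4-C2 has made 75% of its change in bond order, with an S4-C2 bond order of 0.30. Around the ring we read a C2-C5 bond order of 1.61, an S4-C1 bond order of 1.55 and a C7-C9 bond order of 1.36. Beside them stand a C5-C7 bond order of 1.23 and a C9-C1 bond order of 1.39. The blind forecast that the transition state would be late holds: this is a late transition state.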